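`C[S@@:7](=[O:4])[C@:3](C)(c1ccccc1)[CH3:9]`

Take the left side of the drawing. S7 carries a methyl group and a doubly bonded oxygen, O4, and its remaining carbon neighbour is C3. C3 carries four groups: S7, a phenyl ring and two methyl groups, one of which is labelled C9. H9 is one of the hydrogens on C9. Counting along the chain, the atoms run O4, S7, C3, C9, H9, so the oxygen and the hydrogen stand at the two ends of one short chain. The phenyl ring carries no label, and neither does the methyl group on S7 or the second methyl group on C3; the drawing has them pass through unchanged.

The whole change as drawn is `C[S@@:7](=[O:4])[C@:3](C)(c1ccccc1)[CH3:9]>>C[S:7][OH:4].C[C:3](c1ccccc1)=[CH2:9]`. As drawn, from left to right, this step is a sulfoxide syn elimination.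

Reading across the arrow, H9 has left C9 and stands on O4, so H9-O4 forms and H9-C9 breaks. C3-S7 breaks as well, which parts the molecule into two products. One keeps the methyl group on S7, with O4 now singly bonded to S7 and carrying the former H9. The other keeps the phenyl ring and the second methyl group on C3, and C9-C3 rises to a double bond. What stays open is what this costs and how the bond changes are timed.

For the numbers, barriers are counted from the minimum at the reactant end of the path; unless something else is named they are given in electronic energy, in the gas phase, at B3LYP-D3(BJ)/def2-SVP. Alongside them, bond orders are Wiberg bond orders in the IAO basis.

The atoms to watch are H9, O4 and S7. 1% into the stretch of the path in which the bonds change, the electronic energy at B3LYP-D3(BJ)/def2-SVP in the gas phase stands at 5.9 kcal/mol above the minimum at the reactant end of the path; H9-O4 is 2.19 Å long (bond order 0.03), H9-C9 is 1.10 Å long (0.93), C3-S7 is 2.01 Å long (0.71).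

How high is the climb from the reactant end? The calculation puts it at a barrier of 19.6 kcal/mol in electronic energy above the minimum at the reactant end of the path at B3LYP-D3(BJ)/def2-SVP in the gas phase. Beside that stands a barrier of 34.3 kcal/mol in electronic energy above the minimum at the reactant end of the path at ωB97M-V/def2-TZVP//B3LYP-D3(BJ)/def2-SVP in the gas phase.

Where does the top of that climb lie? The transition state lies at 68% of the stretch of the path in which the bonds change.

Look at H9 again, and at C3-S7. 68% into the stretch of the path in which the bonds change, the electronic energy at B3LYP-D3(BJ)/def2-SVP in the gas phase stands at 19.6 kcal/mol above the minimum at the reactant end of the path; H9-O4 is 1.32 Å long (bond order 0.37), H9-C9 is 1.29 Å long (0.52), C3-S7 is 2.61 Å long (0.29). The point at 68% of that stretch is not the path's end: its energy stands 17.9 kcal/mol above the minimum at the product end of the path. The step comes out with a reaction energy of 1.7 kcal/mol in electronic energy between the minima at the two ends of the path at B3LYP-D3(BJ)/def2-SVP in the gas phase.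

Do H9-C9 and H9-O4 change together, or one after the other? Along the path H9-C9 and H9-O4 change together.

Which of these two has come further at the transition state? H9-C9 and H9-O4 are about equally far along at the transition state.

At what point of the stretch is C3-S7 half changed? C3-S7 is half changed at 60% of the stretch of the path in which the bonds change. The path runs in one stage.

How far have the bond changes come at the transition state? Judged by how far the bond changes have come at the transition state, 52% on average (under 40% early, over 60% late), the transition state is central; the per cent of the stretch says where it lies on the way, which is another measure. The def2-SVP basis is too small for the bonds of oxidised sulfur. With the geometries unchanged, a better level, ωB97M-V/def2-TZVP, gives this step a reaction energy of +10.5 kcal/mol.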